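A: Start with the drawing, `C[Si](C)(C)O[C@H:4]1C[CH:8]=[CH:3][CH:7]=[CH:1]1`. C4 carries the trimethylsilyloxy group and the hydrogen H4. On one side C4 is joined to C1, on the other to a ring methylene group, and that methylene is joined to C8. The chain C1, C7, C3, C8 is the diene of a six-membered ring.

B: And the product?

A: `C[Si](C)(C)O[C:4]1=[CH:1][CH:7]=[CH:3][CH2:8]C1`. The former H4 now sits on C8, and the oxygen-bearing carbon has become part of a double bond.

B: Then list the changes.

A: H4-C4 breaks. H4-C8 forms. C4-C1 rises to a double bond, C1-C7 drops to a single bond, C7-C3 rises to a double bond, and C3-C8 drops to a single bond.

B: What would one make of that from the structures alone?

A: The forecaster reasoned that the hydrogen travels from one end of a five-carbon chain to the other as a pericyclic shift. It reasoned that the ring already keeps C4 and C8 close to each other. The forecaster thought that the oxygen lone pair should ease the loosening of the bond at C4. It still expected a cost for cutting a carbon-hydrogen bond while the ring is pinched, and from that it guessed its barrier.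

B: Sequence and position?

A: In a shift of this kind the loss of the old bond and the making of the new one should go together. The hydrogen was expected to lie roughly midway at the saddle, which the forecaster judged to mean a central transition state. It expected no intermediate and no further event beyond the saddle, so that the path would run in one stage.

B: Good. Now conventions, then the path.

A: For the energies, barriers are counted from the minimum at the reactant end of the path; unless something else is named they are given in electronic energy, in the gas phase, at B3LYP-D3(BJ)/def2-SVP. For the bonding, the bond orders are of Wiberg's kind, in the IAO basis and the charges are IAO charges.

B: Where does H4 stand at the reactant end of the stretch?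

A: Look at its distances to both carbons: 1% into the stretch of the path in which the bonds change, the electronic energy at B3LYP-D3(BJ)/def2-SVP in the gas phase stands at 16.2 kcal/mol above the minimum at the reactant end of the path; H4-C8 is 2.08 Å long (bond order 0.04), H4-C4 is 1.13 Å long (0.85).

B: Next I want the top of the path. How high is it?

A: The calculation finds a barrier in electronic energy above the minimum at the reactant end of the path at B3LYP-D3(BJ)/def2-SVP in the gas phase that comes to 37.6 kcal/mol. A single-point energy on the same geometry yields a barrier in electronic energy above the minimum at the reactant end of the path at ωB97M-V/def2-TZVP//B3LYP-D3(BJ)/def2-SVP in the gas phase that comes to 41.0 kcal/mol.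

B: Set that against the estimate.

A: On the height, the blind forecast of 30.0 kcal/mol for the barrier in electronic energy above the minimum at the reactant end of the path at B3LYP-D3(BJ)/def2-SVP in the gas phase lies 7.6 kcal/mol under the calculated value.

B: Where on the stretch is the saddle?

A: The transition state lies at 50% of the stretch of the path in which the bonds change. The blind forecast that the transition state would be central holds: judged by how far the bond changes have come, the transition state is central.

B: What about the two bonds to H4?

A: H4-C4 is half changed at 48% of the stretch of the path in which the bonds change, and H4-C8 is half changed at 54% of that stretch. The sequence: the blind forecast that the two bonds would change together along the path has the numbers leaning against it: they put the breaking of H4-C4 ahead, though not by enough on every measure for a firm call.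

B: Then go to the product end and look at H4 again.

A: There, 94% into the stretch of the path in which the bonds change, the electronic energy at B3LYP-D3(BJ)/def2-SVP in the gas phase stands at 13.2 kcal/mol above the minimum at the reactant end of the path; H4-C8 is 1.14 Å long (bond order 0.86), H4-C4 is 2.00 Å long (0.05).

B: And the shape of the whole path?

A: As to its shape, the blind forecast that the path would run in one stage holds: the path runs in one stage.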